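In `CC(=O)[C@H:9]([O:6][C:5](C)=[O:7])[CH2:1]c1ccccc1`, C9 is a stereocentre bearing one hydrogen, an acetyl group and the ester oxygen O6. Its neighbour C1 is a methylene carbon bearing a phenyl ring and two hydrogens, one of them named H1. O6 is joined to the acyl carbon C5, which also bears a methyl group and the carbonyl oxygen O7.

What does the step make of this molecule? The reaction as drawn is `CC(=O)[C@H:9]([O:6][C:5](C)=[O:7])[CH2:1]c1ccccc1>>C[C:5]([OH:7])=[O:6].CC(=O)/[CH:9]=[CH:1]\c1ccccc1`. The step drawn here, read from left to right, is an ester pyrolysis (syn elimination of an acid from a carboxylic or carbonic ester).

Which bonds to hydrogen are involved? The C1-H1 bond breaks, and the new bond H1-O7 forms at the carbonyl oxygen of the ester. The second hydrogen on C1 and the hydrogen on C9 stay where they are.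

Which bonds change in the heavy-atom frame? The C9-O6 bond breaks, and this parts the acetate unit from the carbon chain. Within that unit, C5-O7 drops to a single bond and C5-O6 rises to a double bond. Between the two carbons of the chain, C1-C9 rises to a double bond.

Which atoms make up the reacting set, and what lies outside it? The set is H1, C1, C9, O6, C5 and O7, and at the saddle point these atoms form a ring of six atoms. The phenyl ring, the acetyl group and the methyl group on C5 hold no bond that changes.

What is new in the products? One molecule has become two. Acetic acid now has O7 as its hydroxyl oxygen, bearing H1, and O6 as its carbonyl oxygen. The ketone has a new carbon-carbon double bond, with the stereocentre gone: C9 bears the acetyl group and one hydrogen, C1 the phenyl ring and one hydrogen, and the two groups are drawn cis.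

Counted from the reactant at its lowest located minimum: electronic energies, gas phase, geometries from B3LYP-D3(BJ)/def2-SVP throughout.

Between B3LYP/def2-SVP and B3LYP-D3(BJ)/def2-SVP this step's barrier moves by -0.1 kcal/mol: from 49.4 kcal/mol to 49.3 kcal/mol. Its class, 151 steps computed alike, has a median of -0.2 kcal/mol for that change, with eight of ten from -1.1 kcal/mol to +0.7 kcal/mol: this step lies inside that span. The class's median move, -0.2 kcal/mol, is small: what counts on a next step of this class computed alike is the allowance: the barrier at B3LYP/def2-SVP with the median added came within 0.9 kcal/mol of the barrier at B3LYP-D3(BJ)/def2-SVP in eight of ten or more of these steps. For this step the sum is 49.2 kcal/mol and the barrier at B3LYP-D3(BJ)/def2-SVP 49.3 kcal/mol: 0.1 kcal/mol apart, within the allowance; taken as it is, the barrier at B3LYP/def2-SVP misses that at B3LYP-D3(BJ)/def2-SVP by 0.1 kcal/mol; this step is one of the 151 steps counted.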